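Student: How close can somebody come to the boat transition state of this allyl shift from sulfur to carbon when only the drawn structures are at hand?

Let me begin with what the forecaster could see, and what not. It had the two structures, `COC(OC)[C:2]([S:5][CH2:7][CH:9]=[CH2:6])=[CH2:1]` on the one side and `COC(OC)[C:2](=[S:5])[CH2:1][CH2:6][CH:9]=[CH2:7]` on the other. It had the list of bonds that change, the shape asked for, the level of theory and the medium. It had no energy, no distance and no bond order from the calculation.

Read the drawing yourself before we go on. In the starting material, sulfur S5 is joined to C2 of a vinyl group and to C7 of an allyl group. C2 also carries the carbon that bears the two methoxy groups. The allyl chain runs from C7 through C9 to the terminal carbon C6, and the vinyl group ends in C1. On the way to the other side, C1-C6 forms and S5-C7 breaks. C2-S5 rises to a double bond, and so does C7-C9. C1-C2 drops to a single bond, and so does C9-C6. The reacting atoms C1, C2, S5, C7, C9 and C6 make up a ring of six atoms at the saddle point, and here that ring is a boat.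

Now the forecast. The forecaster reasoned that the dimethoxymethyl group on C2 should leave the intrinsic barrier of the rearrangement nearly untouched. It thought that the group might at best trim the barrier a little by polarising the vinyl sulfide. The forecaster expected the boat to pay for eclipsing along the ring. It also expected a repulsion across the ring between the lone pairs on sulfur and the allyl double bond, so that the boat would lie above the chair. On the distances, the forecaster argued that sulfur would make the ring of reacting atoms roomier than with oxygen in its place. The forecaster judged the bond from carbon to sulfur easy to stretch, so it expected a long breaking bond beside a carbon-carbon bond that would be only partly made. It thought as well that a boat should be somewhat tighter at the forming bond. Finally, the forecaster expected little energy to be released on going from the vinyl sulfide to the thioketone, so making and breaking should be balanced and the transition state should be central.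

Then the geometry. For the new carbon-carbon contact, the optimised structure has a C1-C6 distance of 2.18 Å at the transition state, against a C1-C6 distance of 1.54 Å at the product end of the path. On this distance, the blind forecast of 2.25 Å for C1-C6 at the transition state came out 0.07 Å too long, which counts as a hit. The bond from sulfur to the allyl carbon starts with an S5-C7 distance of 1.83 Å at the reactant end of the path and the saddle point shows an S5-C7 distance of 2.45 Å at the transition state. The forecast of 2.40 Å for S5-C7 came out 0.05 Å too short, which counts as a hit.

Distances alone do not tell how far each bond has come, and for that we turn to bond orders. A word on the convention: bond orders are Wiberg bond orders in the IAO basis and charges are IAO charges, at B3LYP-D3(BJ)/def2-SVP. The saddle point carries a C1-C6 bond order of 0.40 at the transition state and an S5-C7 bond order of 0.40. Around the rest of the ring the calculation finds a C2-S5 bond order of 1.40, a C7-C9 bond order of 1.50 and a C1-C2 bond order of 1.48, and the sixth side has a C9-C6 bond order of 1.44. Counted as progress, C1-C6 has made 40% of its change in bond order, while S5-C7 has made 60% of its change in bond order. As a mean, the two forming and breaking bonds have made 50% of their change in bond order on average. As for where the saddle point lies along the way, the blind forecast that the transition state would be central holds: the transition state is central.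

What remains is the height of the climb. For the energies, barriers are counted from the reactant at its lowest located minimum; unless something else is named they are given in electronic energy, in the gas phase, at ωB97M-V/def2-TZVP//B3LYP-D3(BJ)/def2-SVP. The two sides of the reaction are linked by a reaction energy of -2.8 kcal/mol in electronic energy between the separate, relaxed molecules of the two sides at ωB97M-V/def2-TZVP//B3LYP-D3(BJ)/def2-SVP in the gas phase. Through the boat, the rearrangement has a 31.5 kcal/mol barrier in electronic energy above the reactant at its lowest located minimum at ωB97M-V/def2-TZVP//B3LYP-D3(BJ)/def2-SVP in the gas phase. Here the blind forecast of 28.5 kcal/mol for the barrier in electronic energy above the reactant at its lowest located minimum at ωB97M-V/def2-TZVP//B3LYP-D3(BJ)/def2-SVP in the gas phase came out 3.0 kcal/mol too low.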